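The structures of `CC(=O)[N:4]=[S@@:1](C(F)(F)F)[CH2:9][CH:7]=[CH2:5]>>CC(=O)[N:4]([CH2:5][CH:7]=[CH2:9])[S:1]C(F)(F)F` place an acetyl group on N4 and a trifluoromethyl group on S1. As drawn, from left to right, this step is a [2,3] rearrangement of an allyl sulfilimine to an N-allyl sulfenamide.

The reactant is an open-chain molecule in which S1 is drawn as a stereocentre, bearing N4, the trifluoromethyl group and the allyl chain through its methylene carbon C9. That chain consists of C9, C7 and the terminal methylene carbon C5, with its double bond drawn between C7 and C5. The product is also an open-chain molecule, and its N4 bears the acetyl group, S1 and C5. One bond forms and one breaks: C5-N4 is the new bond on the product side, and C9-S1 is lost. The carbon bonded to nitrogen in the product is therefore C5, the end of the chain that has no bond to sulfur in the reactant. Within the chain, C5-C7 drops to a single bond and C7-C9 rises to a double bond, which makes C9 the terminal methylene carbon of the product. The nitrogen-sulfur bond is drawn double in the reactant and single in the product. S1 carries no stereo mark in the product.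

Throughout this class one molecule becomes another; for both reaction energies the reactant side's energy is taken off the product side's: a difference between the reactant and the product, each at its lowest located minimum; the level is B3LYP-D3(BJ)/def2-SVP in the gas phase, for geometries and harmonic frequencies too. In electronic energy the reaction energy is -36.9 kcal/mol, with zero-point energy -35.6 kcal/mol: this step's correction comes to +1.3 kcal/mol. Zero-point energy is what vibrations hold even at absolute zero, and the correction is its change from the reactant side to the product side; no molecule is gained or lost here, so the correction reflects stiffer or softer vibrations, not more or fewer of them. Taking every class together, over 17,607 computed steps in which one molecule becomes another, none larger than 26 non-hydrogen atoms, the corrections have 0.0 kcal/mol as their median, and four in five of them lie from -0.9 kcal/mol to +1.9 kcal/mol; for a step whose class is not counted, that gives the rule by the count of molecules: the electronic reaction energy as it stands, margin 1.9 kcal/mol. +1.1 kcal/mol is the median correction of 70 counted steps of this one class; four in five of them lie from +0.6 kcal/mol to +1.3 kcal/mol; the step told here stands at the upper end of that range. The class's rule gives a further step's reaction energy with zero-point energy as its electronic reaction energy plus 1.1 kcal/mol, and its margin is 0.5 kcal/mol (how far that range reaches from its median: at least four in five of the counted steps stay within that margin); neither margin says how accurate a reaction energy is at this level: each measures the spread of the correction. Worked on this step, the rule by the count of molecules keeps -36.9 kcal/mol; the calculation has -35.6 kcal/mol; the two lie 1.3 kcal/mol apart, inside the count's margin of 1.9 kcal/mol. By the class's rule the estimate is -36.9 kcal/mol plus 1.1 kcal/mol, or -35.8 kcal/mol: a gap of 0.2 kcal/mol to the computed -35.6 kcal/mol, inside that rule's margin of 0.5 kcal/mol; here the class's rule comes nearer. Oxidised sulfur needs a larger basis than def2-SVP. This step's electronic reaction energy is better taken from ωB97M-V/def2-TZVP, which on the same geometries gives -29.4 kcal/mol.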